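The first structure, `C[C-]=[N+]=C(N)CC`, is an open chain built around a cumulated unit of three atoms, and with labels it reads `C[C-:7]=[N+:4]=[C:1](N)[CH2:8][CH3:9]`. C7 carries a methyl group and a formal negative charge and is double-bonded to N4. N4 carries the formal positive charge and is double-bonded in turn to C1. C1 holds an amino group and an ethyl group, whose methylene carbon is C8 and whose methyl carbon is C9. In the drawing C8, C1 and N4 stand between C9 and C7. The opening step concerns the methyl group of the ethyl substituent: in step 1 C9-C7 forms and C9-C8 breaks. No atom is added or removed between the two sides, so the step is an isomerisation.

How close is C9 to each of its two carbon partners at the saddle point, and how much bonding does it have to each? For all that follows, bond orders are Wiberg bond orders in the IAO basis and charges are IAO charges, at B3LYP-D3(BJ)/def2-SVP on the data set's geometries. The optimised geometry has 2.34 Å for C9-C7 and 2.13 Å for C9-C8 at the saddle point of step 1. The methyl carbon is held by C9-C7 with a bond order of 0.41 and C9-C8 with a bond order of 0.50. What of the skeleton between the two carbons? It shows C1-C8 with a bond order of 1.35 and C1-N4 with a bond order of 1.27. On the three carbons involved the calculation assigns a charge of -0.43 e on C9, a charge of -0.31 e on C8 and a charge of 0.04 e on C7.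

The product of this step is `C=C(N)N=C(C)C`, with labels `C[C:7](=[N:4][C:1](N)=[CH2:8])[CH3:9]`. Read off the two drawings, C1-C8 rises to a double bond and C1-N4 drops to a single bond. C7 now bears two methyl groups and is double-bonded to N4, and neither of these atoms carries a formal charge. C8 has become a terminal methylene carbon, and the amino group sits on C1. The four atoms C7, N4, C1 and C8 stand in a row as double bond, single bond, double bond, with C7 and C8 at the two termini of the unit.

One atom, one label, from the first structure to the last: that is our bookkeeping. Among like atoms of a molecule the calculations do not say which one carries a label on. What do the two termini of this unit do next? In step 2 C7-C8 forms. This too is an isomerisation, with one molecule on each side. At the saddle point the reacting atoms form a ring of four atoms. How close are C7 and C8 there, and what has become of the three bonds that link them? The geometry has C7-C8 measuring 2.21 Å at the saddle point of step 2, and this contact appears as C7-C8 with a bond order of 0.49. Around the ring the calculation finds C1-C8 with a bond order of 1.27, C1-N4 with a bond order of 1.43 and C7-N4 with a bond order of 1.32. The two carbons of the new contact carry a charge of -0.45 e on C8 and a charge of 0.24 e on C7.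

The product is `CC1(C)CC(N)=N1`, with labels `C[C:7]1([CH3:9])[N:4]=[C:1](N)[CH2:8]1`. It is a four-membered ring with one nitrogen atom in it. Between the two drawings of this step, C1-C8 drops to a single bond, C1-N4 rises to a double bond and C7-N4 drops to a single bond. C7 is a ring carbon with four single bonds, two of them to methyl groups. C8 is a ring methylene group. The amino group is on C1, at the one double bond of the ring. From the first structure to the last, by the labels: C9-C7 and C7-C8 are there at the end and were not at the start; C9-C8 was there at the start and is not at the end.

What does the energy profile of this chain of steps look like as a whole? What is given here are electronic energies, without zero-point or thermal corrections, at B3LYP-D3/TZVP in the gas phase, and a barrier counts from the molecule before its step, optimised on its own. The energies are the RGD1 data set's own, at B3LYP-D3/TZVP; the set tied each saddle point to its reaction by a trained classifier and reports no path followed from any of them at a DFT level; bond orders and charges are ours, at B3LYP-D3(BJ)/def2-SVP on its geometries. No number here says that a molecule would take this road. Each step stands in the data set as an entry of its own, and we have laid them end to end: one entry's product is the next entry's reactant, and its energies in the two entries agree within 0.05 kcal/mol. The profile in kcal/mol, heights counted from the starting molecule: step 1, a barrier of 55.2 to a saddle point at 55.2, product at -30.8; step 2, a barrier of 35.9 to a saddle point at 5.1, product at -28.8. The height of the second saddle point is built up as follows: the product of step 1 lies 30.8 kcal/mol below the starting molecule; step 2's barrier is 35.9 kcal/mol; so its saddle point lies 5.1 kcal/mol above the starting molecule. As to the last structure, this chain ends 28.8 kcal/mol below the starting molecule. Among all the points of the profile, the saddle point of step 1, 55.2 kcal/mol above the starting molecule, is the highest point of this chain. With the two steps set side by side, judged by electronic energy, step 1 is the slowest step of this chain: its barrier, 55.2 kcal/mol, is the largest, and it is also the largest rise to any later saddle point.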